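Two groups stand at the reacting atoms of `COC(OC)/[C:7](=[N:6]\C)[N:1]=[N+:5]=[N-:3]>>COC(OC)[c:7]1[n:6](C)[n:3][n:5][n:1]1`: a methyl group on N6 and a dimethoxymethyl group, a carbon bearing two methoxy groups and one hydrogen, on C7. The step drawn here, read from left to right, is an azide-tetrazole ring closure.

The left side is one open-chain molecule, `C/[N:6]=[C:7](/[N:1]=[N+:5]=[N-:3])C(OC)OC`. Its C7 is an imine carbon, doubly bonded to N6, and it carries the azide chain through N1. That chain runs from N1 through N5 to N3, with a formal positive charge on N5 and a formal negative charge on N3. The right side is also one molecule, `COC(OC)[c:7]1[n:1][n:5][n:3][n:6]1C`. This is a tetrazole: a five-membered ring of one carbon and four nitrogens, drawn with no formal charges. Both sides contain the same atoms, so the step is an isomerisation. The one new bond is N6-N3, which joins the terminal nitrogen of the azide chain to the imine nitrogen and closes the ring. No bond between labelled atoms is gone. In the alternating formula of the ring, N6-C7 and N1-N5 drop to single bonds and C7-N1 rises to a double bond. N5-N3 is the terminal bond of the azide chain on the left side and a ring bond on the right side.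

Each reaction energy is the difference between the reactant and the product, each at its lowest located minimum: what the product side has, less what the reactant side has; in this class one molecule becomes another; energies, geometries and harmonic frequencies alike come from B3LYP-D3(BJ)/def2-SVP, gas phase. For this step the calculation gives a reaction energy of -19.4 kcal/mol in electronic energy and of -17.7 kcal/mol with zero-point energy: its correction is +1.7 kcal/mol. Every vibration keeps some energy even at absolute zero, its zero-point energy; the number of molecules stays the same, so no free motion is traded for vibration: the correction comes from vibrations that have grown stiffer or softer. Over all 14,077 computed steps in which one molecule becomes another, whatever their class, none larger than 26 non-hydrogen atoms, the median of the corrections is 0.0 kcal/mol and four in five fall between -0.9 kcal/mol and +1.8 kcal/mol; a step of an unknown class can go by its electronic reaction energy alone, give or take 1.8 kcal/mol. +1.0 kcal/mol is the median correction of 401 counted steps of this one class; four in five of them lie from +0.9 kcal/mol to +1.7 kcal/mol; this step lies at the upper end of that range. To estimate the reaction energy with zero-point energy of a further step of this class, add 1.0 kcal/mol to its electronic reaction energy and allow 0.7 kcal/mol, that range's farthest reach from its median; what the margin covers is the correction's spread, not the error of a reaction energy. On this step the coarser rule adds nothing: -19.4 kcal/mol against -17.7 kcal/mol computed, 1.7 kcal/mol apart, inside the coarser rule's margin of 1.8 kcal/mol. Worked with the class's median, -19.4 kcal/mol plus 1.0 kcal/mol comes to -18.4 kcal/mol, 0.7 kcal/mol from the computed -17.7 kcal/mol, inside the class's margin of 0.7 kcal/mol; on this step the class's rule is the closer of the two.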